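Which groups sit on or next to the reacting atoms? The structures as drawn show them: `O=[N+]([O-])c1ccc([C:6]2=[CH:3][C@@H:7]3[C:2](=O)[O:10][C@H:4]2[CH:5]=[CH:9]3)cc1>>O=[C:2]=[O:10].O=[N+]([O-])c1ccc(-[c:6]2[cH:4][cH:5][cH:9][cH:7][cH:3]2)cc1`.

As drawn, from left to right, this step is a retro-Diels-Alder loss of carbon dioxide from the bicyclic adduct of a 2-pyrone and an alkyne.

What does the reactant hold at these atoms? In `O=[C:2]1[O:10][C@H:4]2[CH:5]=[CH:9][C@@H:7]1[CH:3]=[C:6]2c1ccc([N+](=O)[O-])cc1` the carbons C7 and C4 are the two bridgeheads, each with one hydrogen. The ester bridge runs from C7 to C4 through C2, which carries the carbonyl oxygen, and O10, the ring oxygen. Next to C4 stands C6, which bears the para-nitrophenyl group and is doubly bonded to C3, the neighbour of C7. The remaining bridge is the double bond C9-C5, with C9 on C7 and C5 on C4.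

What stands on the product side? There are two molecules. `O=[C:2]=[O:10]` is carbon dioxide, built from C2, O10 and the carbonyl oxygen. `O=[N+]([O-])c1ccc(-[c:6]2[cH:4][cH:5][cH:9][cH:7][cH:3]2)cc1` is the nitrobiphenyl whose second benzene ring is made of the carbons C3, C4, C5, C6, C7 and C9.

Which bonds are gone, and which are new? Two bonds break: C7-C2 and C4-O10. No pair of atoms that stood apart in the reactant is joined on the product side. The other changes lie among bonds already present. O10-C2 rises to a double bond. C7-C9, C7-C3, C5-C4 and C4-C6 gain double-bond character, and C3-C6 and C9-C5, drawn double in the reactant, give up part of theirs to the benzene ring.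

Each reaction energy is the difference between the separate, relaxed molecules of the two sides: what the product side has, less what the reactant side has; geometries, harmonic frequencies and energies are all computed at B3LYP-D3(BJ)/def2-SVP in the gas phase; the class is one in which one molecule becomes two; free energies are for ideal gases at 298.15 K, each species at 1 atm.

In electronic energy the reaction energy is -48.4 kcal/mol, in free energy -61.2 kcal/mol: this step's correction comes to -12.8 kcal/mol.

-11.9 kcal/mol is the entropy term by itself: splitting one molecule into two trades vibration for translation and rotation; zero-point energy and thermal enthalpy make up the other -0.9 kcal/mol of the correction.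

Whatever the class, over 8,144 computed steps in which one molecule becomes two, the largest with 24 non-hydrogen atoms, -15.1 kcal/mol is the median correction, and from -17.1 kcal/mol to -13.3 kcal/mol lie four in five; a step of an unknown class can go by this: take 15.1 kcal/mol off its electronic reaction energy, give or take 2.0 kcal/mol. That margin comes from the steps counted, most of which lose a small molecule, and does not hold for every class: many steps that split a molecule take off about 18 kcal/mol.

-13.5 kcal/mol is the median correction of 367 counted steps of this one class; four in five of them lie from -14.4 kcal/mol to -12.9 kcal/mol; this step's own correction lies over that range.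

The finer rule puts the reaction energy in free energy of a further step of the class at its electronic reaction energy less 13.5 kcal/mol, margin 0.9 kcal/mol, that range's farthest reach from its median; the margins told here describe the correction's spread, not the reaction energy's accuracy.

This step by the coarser rule: -63.5 kcal/mol, against -61.2 kcal/mol from the calculation, a gap of 2.3 kcal/mol, outside that rule's margin of 2.0 kcal/mol.

The class's rule yields -48.4 kcal/mol less 13.5 kcal/mol, that is -61.9 kcal/mol, and leaves 0.7 kcal/mol to the computed -61.2 kcal/mol: inside the class's margin of 0.9 kcal/mol; the nearer estimate is the class's; a step beyond the end of the class's range that lies nearer the median can still lie inside the class's margin, which is that range's longer side.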